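What may be claimed before any number arrives? Only what the drawing shows, so begin there: `C[N-:3][N+:4]#[C:8]C1CCCC1.COC(=O)[C:7]#[N:2]>>COC(=O)[c:7]1[n:3](C)[n:4][c:8](C2CCCC2)[n:2]1`. In `C[N-:3][N+:4]#[C:8]C1CCCC1` a methyl group sits on N3, which carries the negative formal charge, and a cyclopentyl ring sits on C8. N4 stands between those two atoms and carries the positive formal charge. In `COC(=O)[C:7]#[N:2]` a methyl ester group sits on C7, and C7 is triply bonded to N2. Two bonds form, C8-N2 and N3-C7. The product `COC(=O)[c:7]1[n:2][c:8](C2CCCC2)[n:4][n:3]1C` has a five-membered ring of C7, N3, N4, C8 and N2, with the methyl group on N3, the ester group on C7 and the cyclopentyl ring on C8.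

The step drawn here, read from left to right, is a 1,3-dipolar cycloaddition of a nitrile imine to a cyano group.

A sceptic now has two things to ask: how high is the barrier to this ring, and how far does that figure differ from one level to another? The saddle point and the minima on both sides were optimised at B3LYP-D3(BJ)/def2-SVP, and each further level named below is a single point on those geometries. Here the level is B3LYP-D3(BJ)/def2-SVP in the gas phase, energies are told in electronic energy and a barrier is measured from the complex of the two partners, save where something else is named. On those structures the calculation finds a 9.1 kcal/mol barrier at B3LYP-D3(BJ)/def2-SVP in the gas phase, in electronic energy, above the complex of the two partners. The step also comes with a -81.2 kcal/mol reaction energy at B3LYP-D3(BJ)/def2-SVP in the gas phase, in electronic energy, between the minima at the two ends of the path.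

What happens to these figures at B3LYP/def2-SVP, which shares its basis set with the geometry's own level? The barrier there is an 8.4 kcal/mol barrier at B3LYP/def2-SVP//B3LYP-D3(BJ)/def2-SVP in the gas phase, in electronic energy, above the complex of the two partners, and the step has a -82.7 kcal/mol reaction energy at B3LYP/def2-SVP//B3LYP-D3(BJ)/def2-SVP in the gas phase, in electronic energy, between the minima at the two ends of the path. Going from B3LYP-D3(BJ)/def2-SVP to B3LYP/def2-SVP//B3LYP-D3(BJ)/def2-SVP, in electronic energy in the gas phase, moves the barrier, counted from the complex of the two partners, by 0.7 kcal/mol: the two values count as about the same.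

Next question: what does PBE0-D3(BJ)/def2-SVP report, again with that basis set? For the saddle point it yields a 7.3 kcal/mol barrier at PBE0-D3(BJ)/def2-SVP//B3LYP-D3(BJ)/def2-SVP in the gas phase, in electronic energy, above the complex of the two partners. Its figure for the whole step is a -93.7 kcal/mol reaction energy at PBE0-D3(BJ)/def2-SVP//B3LYP-D3(BJ)/def2-SVP in the gas phase, in electronic energy, between the minima at the two ends of the path. Going from B3LYP-D3(BJ)/def2-SVP to PBE0-D3(BJ)/def2-SVP//B3LYP-D3(BJ)/def2-SVP, in electronic energy in the gas phase, lowers the barrier, counted from the complex of the two partners, by 1.8 kcal/mol.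

Then the basis set needs testing by itself. B3LYP-D3(BJ)/6-31G(d) differs from the geometry's own level in that respect alone, and it assigns the step an 8.0 kcal/mol barrier at B3LYP-D3(BJ)/6-31G(d)//B3LYP-D3(BJ)/def2-SVP in the gas phase, in electronic energy, above the complex of the two partners. The two ends of the path are separated by a -80.3 kcal/mol reaction energy at B3LYP-D3(BJ)/6-31G(d)//B3LYP-D3(BJ)/def2-SVP in the gas phase, in electronic energy, between the minima at the two ends of the path. Going from B3LYP-D3(BJ)/def2-SVP to B3LYP-D3(BJ)/6-31G(d)//B3LYP-D3(BJ)/def2-SVP, in electronic energy in the gas phase, lowers the barrier, counted from the complex of the two partners, by 1.1 kcal/mol.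

One question remains: what comes out once functional and basis set are both changed? The saddle point stands at a 10.1 kcal/mol barrier at ωB97X-D/6-311+G(d,p)//B3LYP-D3(BJ)/def2-SVP in the gas phase, in electronic energy, above the complex of the two partners, and the step has a -85.9 kcal/mol reaction energy at ωB97X-D/6-311+G(d,p)//B3LYP-D3(BJ)/def2-SVP in the gas phase, in electronic energy, between the minima at the two ends of the path. Going from B3LYP-D3(BJ)/def2-SVP to ωB97X-D/6-311+G(d,p)//B3LYP-D3(BJ)/def2-SVP, in electronic energy in the gas phase, moves the barrier, counted from the complex of the two partners, by 1.0 kcal/mol: the two values count as about the same.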